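I start with what the forecaster could see. It had the two structures, the bonds that change, the level and the medium. It had no number of the calculation. I take the same seat.

The reactant is `C[C@@H]1[O:9][CH2:4][CH2:1]1`, a ring of four atoms with one oxygen. The product is `CC([O+:9]=[CH-:4])[CH3:1]`, an open chain. I read the changes off the drawings. C1-C4 breaks, so the ring opens. C4-H4 breaks. C1-H4 forms. The hydrogen moves from one end of the breaking carbon-carbon bond to the other end. C1, C4 and H4 are the three reacting atoms, and they make a ring of three at the saddle point. C4 keeps its bond to O9 and is drawn with a formal negative charge, next to a formally positive oxygen. The carbon that bears the methyl group stays bonded to O9 throughout.

Now the forecast. The forecaster reasoned that the product would be a costly species to make. It reasoned that the oxygen lone pair could support C4 only in part. The forecaster thought that three centres would have to reorganise at once. It expected the hydrogen to bridge C1 and C4 while those two atoms move apart, and it expected that bridging to cost extra energy. On the barrier it therefore guessed a value well above that of ordinary ring openings. The forecaster argued that the carbon-carbon bond should be close to broken before the hydrogen could settle on C1. So it expected a stretched C1-C4 distance at the saddle point. It expected the new bond to hydrogen to be already fairly short there. From the costly product and the stretched bond the forecaster concluded that the transition state would be late.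

I commit to that as the expectation and move on to the calculation.

Geometry comes next. I begin with the starting ring, where the calculation gives C1-C4 measuring 1.54 Å at the reactant end of the path and C4-H4 measuring 1.10 Å. At the saddle point it gives 1.32 Å for C1-H4 and 1.29 Å for C4-H4 and 2.09 Å for C1-C4 at the transition state. The hydrogen sits between the two carbons. The calculation also finds a single imaginary frequency of 1073i cm-1. I ask which stretch carries that motion: of the stretching of the three forming and breaking bonds in the imaginary mode, C1-H4 makes up 62%, and of the stretching of the three forming and breaking bonds in the imaginary mode, C1-C4 makes up 3%.

How far have the bonds changed? One convention is needed here: by bond order is meant the Wiberg bond order in the IAO basis, by charge the IAO charge, at B3LYP-D3(BJ)/def2-SVP. The calculation gives a bond order of 0.43 for C1-H4 at the transition state, a bond order of 0.50 for C4-H4 and a bond order of 0.56 for C1-C4. As an average over them, the three forming and breaking bonds have made 45% of their change in bond order on average. On the course of the path, the path runs in one stage.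

Then C4, the atom that ends with the formal negative charge. The calculation gives a charge of -0.02 e on C4 at the reactant end of the path and then a charge of -0.15 e on C4 at the transition state.

Now the energy. Again one convention is needed: barriers are counted from the minimum at the reactant end of the path; unless something else is named they are given in electronic energy, in the gas phase, at M06-2X/def2-TZVP//B3LYP-D3(BJ)/def2-SVP. The calculation gives a barrier of 86.8 kcal/mol in electronic energy above the minimum at the reactant end of the path at M06-2X/def2-TZVP//B3LYP-D3(BJ)/def2-SVP in the gas phase. For the step as a whole it gives a reaction energy of 46.2 kcal/mol in electronic energy between the minima at the two ends of the path at M06-2X/def2-TZVP//B3LYP-D3(BJ)/def2-SVP in the gas phase.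

I go through the guesses one by one. On the height of the climb, the blind forecast of 78.0 kcal/mol for the barrier in electronic energy above the minimum at the reactant end of the path at M06-2X/def2-TZVP//B3LYP-D3(BJ)/def2-SVP in the gas phase came out 8.8 kcal/mol too low. On the new bond to hydrogen, the blind forecast of 1.35 Å for C1-H4 at the transition state came out 0.03 Å too long, which counts as a hit. On the opening ring bond, the forecast of 2.15 Å for C1-C4 came out 0.06 Å too long, which counts as a hit. On the place of the saddle point along the path, the blind forecast that the transition state would be late does not hold: the transition state is central.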